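Here is the compound: `C([CH2:3][c:7]1[n:6]n[c:11]([S:13]C(C)C)[n:5]1-[c:10]1[c:1]([Cl:2])cc(Cl)c[cH:9]1)C[OH:8]`. The origin of the geometries and energies is a neural network potential named OrbMol v2. Begin at the hydroxyl hydrogen H8 and walk down the carbon chain to C3, the methylene that sits on C7 of the triazole ring. That ring holds N6 on one side of C7 and N5 on the other. Its remaining substituted carbon, C11, also sits on N5 and carries S13, which ends in an isopropyl group. From N5 one single bond runs out to C10 of a benzene ring with a chlorine on C1 and a second chlorine across the ring from C10. That bond, N5-C10, is the moving part. No bond forms or breaks: this is a biaryl-type turn through the plane. Now look at what flanks it. Around N5-C10, C7 bears a methylene carbon, C11 bears a sulfur substituent, C9 bears a hydrogen and C1 bears a chlorine.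

The drawing leaves several things open. Which atoms face each other when the rings share one plane? At what angle do the rings sit at each end of the turn? What comes nearest on each edge during the crossing? Does the bond between the rings stretch, and does the angle at N5 open? Does H8 stay by N6, or does the chain swing away? What does the whole passage cost?

In the flat form C11 lines up with C9, and C7 with C1. The passage with C11 facing C1 was not computed. Start with the angle between the rings. In the form it leaves the twist of one ring against the other is about 80°, at the transition state 1°, in the form it reaches about 80°. The crossing itself comes next. Where C11 passes C9, the nearest approach is S13···H9 at 2.08 Å. Where C7 passes C1, the nearest approach is H3···Cl2 at 2.37 Å. Then come the bond and the angle at N5. N5-C10 comes to 1.45 Å at the saddle, against 1.42 Å in the form it leaves and 1.42 Å in the form it reaches. The angle C11-N5-C10 passes from 127° through 125° in the transition state to 128°. Now follow the chain. The distance H8···N6 passes from 2.2 Å in the form it leaves to 2.1 Å at the saddle and to 4.3 Å in the form it reaches. A turn about C7-C3 comes with the motion. The potential approximates ωB97M-V/def2-TZVPD. The torsion angle C11-N5-C10-C1 is 179° in the transition state. Gas-phase electronic energy is meant, measured from the starting form, if nothing else is said. The passage carries a barrier of 31.6 kcal/mol in electronic energy. The barrier comes from a single starting conformer. Counted at the same transition state, the cost becomes a barrier of 32.7 kcal/mol in free energy at 298 K, Grimme's treatment of low modes. The form it reaches holds a barrier of 27.5 kcal/mol in electronic energy for the way back. The second minimum sits 4.1 kcal/mol above the first in electronic energy. In free energy at 298 K, the end minus the start is 3.1 kcal/mol.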